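Which bonds change when this ketene and this alkyne react, and what barrier does the calculation give at two levels of theory?

Start with the structures as drawn: `Fc1cc(F)cc([C:8]([CH:9]=[C:6]=[O:10])=[O:5])c1.CO[C:2]#[CH:3]>>CO[c:2]1[o:5][c:8](-c2cc(F)cc(F)c2)[cH:9][c:6](=[O:10])[cH:3]1`. The step drawn here, read from left to right, is a [4+2] cycloaddition of an alpha-oxoketene with an alkyne to a 4H-pyran-4-one.

Look at the groups on and next to the reacting atoms. In the ketene, C8 carries the carbonyl oxygen O5 and a phenyl ring with two fluorine atoms, both meta to the ring carbon attached to C8. Next to C8 stands C9, which carries one hydrogen and links C8 to C6. C6 is the central carbon of the ketene unit, doubly bonded to both C9 and O10. The four atoms O5, C8, C9 and C6 make an unbroken chain with a double bond at each end. In the alkyne, a triple bond joins C2 and C3. C2 carries the methoxy group, and C3 carries a hydrogen.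

Two bonds form. O5-C2 is a new bond, from the carbonyl oxygen of the ketene to the alkyne carbon with the methoxy group. C6-C3 is the other new bond, from the central ketene carbon to the alkyne carbon with the hydrogen. Along the ketene chain, O5-C8 drops to a single bond, C9-C6 drops to a single bond, and C8-C9 rises to a double bond. C2-C3 drops from a triple to a double bond.

The product has a new six-membered ring made of one oxygen and five carbons. In it, C2 bears the methoxy group, C8 bears the fluorinated phenyl ring, and C6 bears O10 as a carbonyl oxygen.

Electronic energies in the gas phase, barriers from the separated molecules; both levels on geometries from B3LYP-D3(BJ)/def2-SVP. This step's barrier reads 2.5 kcal/mol at B3LYP-D3(BJ)/def2-SVP and 8.9 kcal/mol at ωB97M-V/def2-TZVP, a move by +6.4 kcal/mol. That move has a median of +7.3 kcal/mol in its class (47 steps computed alike) and runs from +6.1 kcal/mol to +8.3 kcal/mol in eight of ten: this step lies inside that span. Add the class's median to a barrier at B3LYP-D3(BJ)/def2-SVP: in eight of ten or more of these steps the sum lay within 1.2 kcal/mol of the barrier at ωB97M-V/def2-TZVP; on a next step of the class allow for as much. This step's own sum, 9.8 kcal/mol, misses its barrier at ωB97M-V/def2-TZVP by 0.9 kcal/mol: within the allowance.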